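What would somebody make of `C/[C:8](N)=[CH:2]\[C:5](C)=[CH:4]\O` on first sight, with nothing but the drawing to go on? The forecaster thought at once of a four-carbon chain whose two ends join into a four-membered ring. It reasoned that the terminal carbons would have to twist before their lobes could overlap. The forecaster judged that a closure of this kind should be costly, and it expected the open chain to be the more stable partner. It pictured the forward barrier as the cost of the reaction plus the barrier of the reverse opening.

What has to be known about the groups at the reacting ends? The drawing shows an amino group and a methyl group on C8, a hydroxyl group on C4 and a further methyl group on C5. The forecaster reasoned that the lone pairs of the two heteroatom groups would stabilise the open form over the closed one. It thought that the same groups would weaken the new ring bond and ease the reverse opening, so that their net effect on the forward barrier should cancel for the greater part. The forecaster therefore expected a barrier of the kind it associated with plain chains of this sort. On the geometry, the forecaster argued that the ends would have to rotate a good way before overlap became effective. It expected the new bond at the saddle point to stand about midway between open and closed, and it guessed a central transition state.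

Now to the structures themselves. The product is `C[C:5]1=[CH:2][C:8](C)(N)[CH:4]1O`. C8-C4 forms and closes the ring of four atoms. C8-C2 drops to a single bond, C5-C4 drops to a single bond, and C5-C2 rises to a double bond. Does all of this happen in one go? According to the calculation, the path runs in one stage.

How close are the two ends at the saddle point? The calculation gives a C8-C4 distance of 2.15 Å at the transition state, against a C8-C4 distance of 1.60 Å at the product end of the path. A distance alone does not tell how much bond there is, and for that a convention is needed: the charges are IAO charges and the bond orders are of Wiberg's kind, in the IAO basis, at B3LYP-D3(BJ)/def2-SVP. The calculation then gives a bond order of 0.45 for C8-C4 at the transition state, and C8-C4 stands at 47% of its change in bond order. What of the three bonds of the old chain? The same saddle point shows a bond order of 1.23 for C8-C2, a bond order of 1.56 for C5-C2 and a bond order of 1.26 for C5-C4. Does charge build up at the ends? The calculation finds C8 with a charge of 0.13 e at the reactant end of the path and C4 with a charge of 0.05 e. At the saddle point it finds C8 with a charge of 0.12 e at the transition state and C4 with a charge of 0.01 e.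

How high is the climb? One convention must come before any answer: energies are given in electronic energy at ωB97M-V/def2-TZVP//B3LYP-D3(BJ)/def2-SVP in the gas phase, unless something else is named, and a barrier is counted from the minimum at the reactant end of the path. By the calculation, the same saddle point gives a barrier in electronic energy above the minimum at the reactant end of the path in the gas phase of 33.6 kcal/mol at B3LYP-D3(BJ)/def2-SVP, 35.4 kcal/mol at M06-2X/def2-TZVP and 33.9 kcal/mol at ωB97M-V/def2-TZVP. Where does the path end? The calculation gives a reaction energy of 9.4 kcal/mol in electronic energy between the minima at the two ends of the path at ωB97M-V/def2-TZVP//B3LYP-D3(BJ)/def2-SVP in the gas phase.

That leaves the three guesses to be held against these numbers. On the length of the new bond: the blind forecast of 2.15 Å for C8-C4 at the transition state came out exactly right, which counts as a hit. On the place of the saddle point along the path: the blind forecast that the transition state would be central holds: this is a central transition state. On the height: the blind forecast of 38.0 kcal/mol for the barrier in electronic energy above the minimum at the reactant end of the path at ωB97M-V/def2-TZVP//B3LYP-D3(BJ)/def2-SVP in the gas phase came out 4.1 kcal/mol too high.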